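At the reactant end of the path nothing has started to change yet, and what I have in hand is `O=[C:9]1[CH:2]=[C:3](Cl)[C@H:5]1Br`, a ring ketone carrying two halogens. I count the ring atoms: four carbons, C9, C2, C3 and C5, and nothing else in the ring. C9 is the carbonyl carbon, with its oxygen outside the ring. Next to it stands C2, which carries one hydrogen and is doubly bonded to C3. C3 carries the chlorine. C5 closes the ring back to C9; it carries one hydrogen and the bromine, and it is drawn as a stereocentre. The carbonyl carbon and the bromine-bearing carbon are therefore neighbours, joined by the single bond C9-C5.

The whole step as drawn is `O=[C:9]1[CH:2]=[C:3](Cl)[C@H:5]1Br>>O=[C:9]=[CH:2]/[C:3](Cl)=[CH:5]/Br`. The step drawn here, read from left to right, is an electrocyclic ring opening of a cyclobutenone to a vinylketene.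

The product, `O=[C:9]=[CH:2]/[C:3](Cl)=[CH:5]/Br`, holds the same atoms in an open chain, and the four carbons now run in the order C9, C2, C3, C5. Going through the changes one at a time, one bond breaks: C9-C5 breaks. No bond forms between atoms that were unconnected in the reactant. The other three changes are changes of order among atoms that were already joined. C9-C2 rises to a double bond. The oxygen stays on C9, so that carbon ends up with two double bonds, and this is the ketene unit of the product. C3-C5 rises to a double bond. C2-C3 drops to a single bond.

Now the groups on the reacting atoms. The bromine sits directly on C5, one end of the breaking bond, and the carbonyl oxygen sits on C9, the other end. The chlorine sits on C3, the atom next to C5. The chlorine stays on C3 and the bromine stays on C5, so the two halogens end up one on each carbon of the double bond between C3 and C5. C5 keeps its hydrogen and has three neighbours in the product, so the stereocentre of the drawing is gone. C2 keeps its hydrogen and stands between the ketene carbon C9 and C3. No hydrogen moves, and both carbon-halogen bonds stay in place. These four bond changes are the whole of what the path has to carry out.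

A bond's progress is the share made of its change in Wiberg bond order from end to end of the path; the energies, electronic, in the gas phase, at B3LYP-D3(BJ)/def2-SVP, count from the minimum at the reactant end of the path. The step has a barrier of 21.6 kcal/mol and a reaction energy of -0.5 kcal/mol. At the saddle point C9-C5 measures 2.12 Å (bond order 0.39). The breaking bond has come 59% of its way at the saddle point; the 632 steps of its class computed alike show a median of 59%, eight of ten between 56% and 63%: this step lies inside that span. Cut in two at their median reaction energy, -1.5 kcal/mol, these steps part so: the half with the lower reaction energies has its saddle points at a median of 58%, the other half at 60%: in this class the bonds have come less far at the saddle points of the steps with the lower reaction energies; this step is of the half with the higher reaction energies. Beside two other classes computed alike, from the most downhill on, each with its median reaction energy and the median of how far the bonds have come at its saddle points: 258 steps of the kind a 1,3-dipolar cycloaddition of an azomethine ylide to an alkene: -43.0 kcal/mol, 27%; 251 steps of the kind a [2+2] cycloaddition of two ketenes to a 4-alkylidene beta-lactone (the diketene type): -30.8 kcal/mol, 33%; this step's own class, 632 steps: -1.5 kcal/mol, 59%. Within 4 points of the median of this step's class: there lie eight of ten or more of its steps, and so much a next step of the class has to allow for; less far the lower that next step's reaction energy.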